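`CCOC(=O)/[C:6](=[CH:2]/[CH-:9][N+:5](C)=[CH2:8])[CH3:4]`

Student's question: How does H4 get from C4 over to C8 in this molecule, and where on the way is the top of the climb?

Let us start with the bonds: H4-C8 has to be made and H4-C4 has to be broken, in the reaction `CCOC(=O)/[C:6](=[CH:2]/[CH-:9][N+:5](C)=[CH2:8])[CH3:4]>>CCOC(=O)[C:6](/[CH:2]=[CH:9]\[N:5](C)[CH3:8])=[CH2:4]`.

Read the left side slowly. C4 is a methyl carbon carrying H4, and it is bonded to C6. C6 also bears the ester group and is double-bonded to C2. C2 is joined to C9, which carries the formal negative charge, and C9 is joined to N5, which carries the formal positive charge. N5 bears a methyl group and is double-bonded to C8, the methylene end. Now the right side. The former H4 is bonded to C8, which is now a methyl carbon on a neutral nitrogen, N5, and C4 is a methylene end. In the drawing, C4-C6 rises to a double bond, C6-C2 drops to a single bond, C2-C9 rises to a double bond and N5-C8 drops to a single bond. The right side carries no formal charges.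

The step drawn here, read from left to right, is a [1,6] shift of hydrogen from a methyl group, cis to the dipole on the far carbon of the vinyl group, to the methylene end of a vinyl azomethine ylide, giving an N-methyl-1-aminodiene.

The path has a single stage.

We are about to walk along that path, so a word on the numbers comes here. Energies are given in electronic energy at B3LYP-D3(BJ)/def2-SVP in the gas phase and a barrier is counted from the minimum at the reactant end of the path, unless something else is named, and by bond order is meant the Wiberg bond order in the IAO basis, by charge the IAO charge.

Now put your eye on H4 and its two neighbours, C4 and C8. 5% of the way along the stretch of the path in which the bonds change, the electronic energy at B3LYP-D3(BJ)/def2-SVP in the gas phase lies 1.3 kcal/mol above the minimum at the reactant end of the path; H4-C8 measures 1.92 Å (bond order 0.10), H4-C4 measures 1.13 Å (0.85).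

Where does the transition state lie on that stretch? 44% of the stretch of the path in which the bonds change lies before the transition state.

How high is that transition state? The calculation gives a barrier that comes to 4.5 kcal/mol above the minimum at the reactant end of the path, in electronic energy at B3LYP-D3(BJ)/def2-SVP in the gas phase. Beside it stands a barrier that comes to 6.5 kcal/mol above the minimum at the reactant end of the path, in electronic energy at ωB97M-V/def2-TZVP//B3LYP-D3(BJ)/def2-SVP in the gas phase.

How far have H4-C8 and H4-C4 come at the transition state? The two forming and breaking bonds have made 38% of their change in bond order at the transition state, on average: by that measure (under 40% early, over 60% late) it is early; where it lies on the way, in per cent of the stretch, is another measure.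

Now look again at H4-C8 and H4-C4. 52% of the way along the stretch of the path in which the bonds change, the electronic energy at B3LYP-D3(BJ)/def2-SVP in the gas phase lies 2.8 kcal/mol above the minimum at the reactant end of the path; H4-C8 measures 1.33 Å (bond order 0.55), H4-C4 measures 1.42 Å (0.38).

The path goes on beyond the point at 52% of that stretch: the energy there is still 18.9 kcal/mol above the minimum at the product end of the path. The calculation finds a reaction energy that comes to -16.1 kcal/mol between the minima at the two ends of the path, in electronic energy at B3LYP-D3(BJ)/def2-SVP in the gas phase.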